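One bond has to be made in `C/[N:9]=[CH:1]/[C:6](C1CCC1)=[N+:2]=[N-:5]>>C[n:9]1[cH:1][c:6](C2CCC2)[n:2][n:5]1`, the new bond N9-N5, and no bond has to be broken outright; what else happens is a change of bond order along a chain of atoms. Read the reactant from one end. N9 carries the methyl group and is doubly bonded to C1, which bears a hydrogen. C1 is singly bonded to C6, and C6 bears the cyclobutyl group. C6 is also the carbon of a diazo group: it is doubly bonded to N2, which is doubly bonded to the terminal N5. As drawn, N2 carries a formal positive charge and N5 a formal negative charge. The chain N9, C1, C6, N2, N5 therefore has five atoms, with N9 and N5 at its two ends. A bond between those ends closes a five-membered ring, so the step is the ring closure of a diazo imine to a triazole. The product ring holds three nitrogens, N9, N2 and N5, and two carbons, C1 and C6.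

The remaining changes can be read off the two drawings. C1-C6 rises to a double bond. C6-N2 and N9-C1 drop to single bonds. N9 then has three neighbours: the methyl carbon, C1 and N5. N2-N5 is drawn double on both sides, so the drawing alone assigns it no change. The formal charges on N2 and N5 are gone from the product, which is neutral at every atom as drawn. The methyl group stays on N9, the hydrogen on C1 and the cyclobutyl group on C6, and its four-membered ring is untouched. What the structures leave open is how high the saddle point between them lies.

No structure was relaxed in a solvent: each number there rests on single points at the gas-phase geometries and is set against the gas phase; energies are electronic, at B3LYP-D3(BJ)/def2-SVP, the barrier counted from the minimum at the reactant end of the path; 0.5 kcal/mol or less counts as about the same. The calculation gives this ring closure a barrier of 7.4 kcal/mol in the gas phase. Acetonitrile raises the barrier by 0.4 kcal/mol in the conductor-like model and lowers it by 0.1 kcal/mol in SMD: both count as about the same as in the gas phase. Toluene raises the barrier by 0.3 kcal/mol in the conductor-like model and lowers it by 0.3 kcal/mol in SMD: both count as about the same as in the gas phase. Between the two solvents in the conductor-like model the barrier differs by 0.1 kcal/mol, which counts as about the same. Charges are IAO charges. The labelled atoms are the imine atoms N9 and C1, the diazo carbon C6 and the diazo nitrogens N2 and N5; at them N9-N5 forms, C1-C6 rises to a double bond, C6-N2 and N9-C1 drop to single bonds, and N2-N5, drawn double on both sides, changes only in its computed bond order. At the transition state the labelled atoms bear 0.24 e less charge, signs aside, than at the reactant end of the path. Of every 100 steps computed alike whose labelled atoms bear over 0.10 e less charge, signs aside, at the transition state, acetonitrile in the conductor-like model lowers the barrier in 31, leaves it about the same in 36 and raises it in 33: this step is one of the 36 with about the same barrier; in SMD acetonitrile leaves this step's barrier about the same.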